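`C[Si](C)(C)[C@H:5]1[CH:1]=[CH:3][O:2]1>>C[Si](C)(C)/[CH:5]=[CH:1]\[CH:3]=[O:2]`

`Clc1ccc([C@H:5]2[CH:1]=[CH:3][O:2]2)cc1>>Clc1ccc(/[CH:5]=[CH:1]\[CH:3]=[O:2])cc1`

Each of the two reactions drawn here, read from left to right, is a four-electron ring opening of a 2H-oxete.

Same in both: a four-membered ring of three carbons and one oxygen, with one double bond in the ring, between two of the carbons. Reading the labels round the ring: C5 is joined to C1, C1 is double-bonded to C3, C3 is joined to O2, and O2 is joined to C5. C5 is the saturated ring carbon, a stereocentre with one hydrogen and one substituent. In both reactions O2-C5 breaks, and no bond forms between atoms that were apart. That opens the ring. C1-C5 rises to a double bond, C3-C1 drops to a single bond, and O2-C3 rises to a double bond. The one thing that differs is the group on C5, which sits directly on one end of the bond that breaks. In the trimethylsilyl member that group is a silicon bearing three methyl groups, with the silicon bonded to C5. In the 4-chlorophenyl member it is a benzene ring bonded to C5 through one ring carbon, with chlorine on the ring carbon opposite. Each product is an open-chain aldehyde, with C3 as the carbonyl carbon and O2 as its oxygen, and with the substituent on C5 cis to C3 across C1-C5.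

At 1.0 kcal/mol or less a gap counts as too close to call; the barriers are told in electronic energy, in the gas phase; both levels are asked on one set of geometries, optimised at B3LYP-D3(BJ)/def2-SVP; the zero of both barriers is the reactant at its lowest located minimum.

At M06-2X/def2-TZVP the barrier is 29.7 kcal/mol for the trimethylsilyl member and 32.2 kcal/mol for the 4-chlorophenyl member, a gap of 2.5 kcal/mol with the trimethylsilyl member as the lower.

The trimethylsilyl member comes to a barrier of 26.6 kcal/mol at ωB97M-V/def2-TZVP, the 4-chlorophenyl member to one of 29.3 kcal/mol: the two lie 2.7 kcal/mol apart, and the trimethylsilyl member has the lower barrier.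

The trimethylsilyl member's barrier moves by -3.1 kcal/mol from M06-2X/def2-TZVP to ωB97M-V/def2-TZVP, the 4-chlorophenyl member's by -2.9 kcal/mol; the gap, the 4-chlorophenyl member's barrier less the trimethylsilyl member's, goes from +2.5 kcal/mol to +2.7 kcal/mol: a move of 0.2 kcal/mol.

For the 368 pairs counted in this class, which 264 reactions make up, the median size of a barrier's move is 2.6 kcal/mol, that of a gap's move 0.2 kcal/mol; 0.4 kcal/mol or less holds for eight of ten gaps; of the 296 pairs whose gap is called at M06-2X/def2-TZVP, the order is kept at ωB97M-V/def2-TZVP by 288, turned round by none and too close to call for 8; the count holds this pair too.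

If a further pair of this class is in question, the estimate of the gap at ωB97M-V/def2-TZVP is the gap at M06-2X/def2-TZVP, to within 0.4 kcal/mol in eight cases of ten; against a gap's 0.2 kcal/mol, a barrier's own median move is 2.6 kcal/mol: twice as much or more; these numbers are on the change of level alone, not on how true either level is.

This pair's gap moves by 0.2 kcal/mol, within the 0.4 kcal/mol that eight of ten keep; and the order stands: the lower barrier is the trimethylsilyl member's at M06-2X/def2-TZVP and at ωB97M-V/def2-TZVP.

How often such an estimate holds was counted on some computed cases of the class; for further cases it may hold less often.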